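`O=[C:5]=[CH:3]F.FC(F)(F)[CH:7]=[O:6]>>O=[C:5]1[C@@H:3](F)[C@@H:7](C(F)(F)F)[O:6]1`

`O=[C:5]=[CH:3]Cl.FC(F)(F)[CH:7]=[O:6]>>O=[C:5]1[C@H:3](Cl)[C@H:7](C(F)(F)F)[O:6]1`

The two reactions drawn here belong to one class: read from left to right, each is a [2+2] cycloaddition of a ketene with a carbonyl compound to a beta-lactone.

Fluorine in the fluoro member and chlorine in the chloro member are the one difference between the two structures, and each halogen stands on C3 of the ketene. In each ketene, C5 carries a terminal oxygen by a double bond and is doubly bonded to C3, which also bears one hydrogen. The partner in both members is trifluoroacetaldehyde, whose carbonyl carbon C7 bears one hydrogen and the trifluoromethyl group and is doubly bonded to O6. In both members, C3-C7 forms as a new bond between two carbons, and C5-O6 forms as a new bond between the central ketene carbon and the aldehyde oxygen. C3-C5 drops to a single bond, and C7-O6 drops to a single bond; neither pair of atoms comes apart. The changed halogen sits directly on C3, an atom that gains a bond, and next to C5, the other ketene atom that gains one. Each product is a four-membered lactone. Its ring runs from C5 through C3 and C7 to O6 and back to C5, and C5 keeps its exocyclic carbonyl oxygen. The fluoro member's product has fluorine on C3, the chloro member's has chlorine there, and each is drawn with a defined configuration at C3 and C7.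

One set of geometries, from B3LYP-D3(BJ)/def2-SVP, serves both kinds of energy, and the harmonic frequencies come from there too; the level and the medium stay the same throughout: B3LYP-D3(BJ)/def2-SVP, in the gas phase; gaps of 1.0 kcal/mol or less are left uncalled; for either member a barrier is the height above the separated molecules; to get the zero-point-corrected energy, the harmonic vibrations' zero-point energy is added to the electronic energy.

The barriers in electronic energy are 8.1 kcal/mol for the fluoro member and 12.4 kcal/mol for the chloro member; the fluoro member's is the lower by 4.3 kcal/mol.

In the zero-point-corrected energy one finds a barrier of 9.5 kcal/mol for the fluoro member and of 13.7 kcal/mol for the chloro member: the two lie 4.2 kcal/mol apart, and the fluoro member has the lower barrier.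

The change from electronic energy to the zero-point-corrected energy moves the fluoro member's barrier by +1.4 kcal/mol and the chloro member's by +1.3 kcal/mol; the gap between the two, counted as the chloro member's barrier less the fluoro member's, changes from +4.3 kcal/mol to +4.2 kcal/mol, by 0.1 kcal/mol.

With 461 pairs of 357 reactions of this class counted, by size, the median move is 1.6 kcal/mol for a barrier and 0.1 kcal/mol for a gap, and eight gaps of ten move by 0.3 kcal/mol or less; among the 338 pairs with a called gap in electronic energy the order is the same in the zero-point-corrected energy for 333, the other way round for none and too close to call for 5; this pair is among those counted.

When a further pair of the class is taken up, the gap in the zero-point-corrected energy is estimated as the gap in electronic energy, plus or minus 0.3 kcal/mol in eight cases of ten; a single barrier is another matter: its median move, 1.6 kcal/mol, is at least twice the gap's, 0.1 kcal/mol; the 0.3 kcal/mol comes from the spread of the gaps' moves and says nothing of the error of the harmonic treatment.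

Worked on this pair: a move of 0.1 kcal/mol, within the allowance of 0.3 kcal/mol; the fluoro member has the lower barrier in electronic energy and in the zero-point-corrected energy alike: the order holds.

How often such an estimate holds was counted on some computed cases of the class; for further cases it may hold less often.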